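Student: How does the silicon get from one end of this chain to the other?

Tutor: At the saddle point, which carbon has the firmer hold on the silicon, the one it leaves or the one it reaches? Start from the drawing: `C[SiH:4](C)[CH2:8]/[CH:5]=[CH:6]/c1cccnc1>>C[SiH:4](C)[C@H:6](c1cccnc1)[CH:5]=[CH2:8]`. The step drawn here, read from left to right, is a 1,3-silyl shift of an allylsilane.

Read the left side atom by atom. Si4 carries two methyl groups, a hydrogen and the methylene carbon C8. C8 is joined to C5, a double bond links C5 to C6, and C6 bears the pyridine ring. On the right, the silicon sits on C6, which keeps the ring, and C5 and C8 make up a vinyl group. So Si4-C6 forms and Si4-C8 breaks, while in the same step C8-C5 rises to a double bond and C5-C6 drops to a single bond.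

How long are the two silicon-carbon contacts at the saddle point? The optimised structure has 2.40 Å for Si4-C6 and 2.46 Å for Si4-C8 at the transition state. For scale, the ends of the path have Si4-C8 measuring 1.91 Å at the reactant end of the path and Si4-C6 measuring 1.93 Å at the product end of the path.

How far has each bond come? Bond orders are Wiberg bond orders in the IAO basis and charges are IAO charges, at B3LYP-D3(BJ)/def2-SVP. Si4-C8 has made 82% of its change in bond order at the transition state, while Si4-C6 has made 25% of its change in bond order. Along the path Si4-C6 lags behind Si4-C8.

Where does the saddle point lie between the two ends? The two forming and breaking bonds have made 54% of their change in bond order on average at the transition state, and this is a central transition state. The path runs in one stage.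

What happens to the charge on the two carbons? The carbon being reached shows -0.16 e on C6 at the reactant end of the path, then -0.27 e on C6 at the transition state. The carbon being left shows -0.51 e on C8 at the reactant end of the path, then -0.42 e on C8 at the transition state.

Now the height. What follows is electronic energy at ωB97M-V/def2-TZVP on geometries from B3LYP-D3(BJ)/def2-SVP in the gas phase wherever nothing else is named, with each barrier counted from the reactant at its lowest located minimum. The calculation places the saddle point at a 48.0 kcal/mol barrier in electronic energy above the reactant at its lowest located minimum at ωB97M-V/def2-TZVP//B3LYP-D3(BJ)/def2-SVP in the gas phase.

And where does the step end? It closes with a reaction energy in electronic energy between the separate, relaxed molecules of the two sides at ωB97M-V/def2-TZVP//B3LYP-D3(BJ)/def2-SVP in the gas phase that comes to 3.6 kcal/mol.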